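The ring in which the bonds change at the saddle point of `C1[C@@H]2[C@H]3N2[C@@H]1[C@H:8]3[OH:4]>>[H][H].C1[C@@H]2[C@H]3N2[C@@H]1[C:8]3=[O:4]` has four atoms: C8, O4, H4 and H8. What changes in this step is this: a hydrogen-hydrogen bond forms, a carbon-hydrogen bond breaks, a hydrogen-oxygen bond breaks and a carbon-oxygen single bond becomes a double bond; the class of this step holds steps that start from one molecule, taken from two public data sets and computed anew, that share one pattern of such changes with it. In the steps of one class the same bonds change and the same ones share an atom; the members have at most 9 non-hydrogen atoms.

The starting molecule is a small cage alcohol built from five carbons and one nitrogen. The nitrogen carries no hydrogen: all three of its bonds go to ring carbons. Two of those carbons share a three-membered ring with the nitrogen. One of the five carbons is a methylene group. Two four-membered rings run through the nitrogen. C8 bears O4, H8 and two ring carbons. Each of those two carbons is bonded to the nitrogen: one lies in the three-membered ring, and the other is bonded to the methylene group. O4 bears C8 and H4, and the two reacting hydrogens stand on neighbouring atoms, H8 on carbon and H4 on oxygen. C8-H8 breaks and O4-H4 breaks. H4-H8 forms, and this new bond makes the free molecule `[H][H]`. The other product is the cage ketone `[O:4]=[C:8]1[C@@H]2C[C@@H]3[C@H]1N32`: O4-C8 rises to a double bond, C8 now bears O4 and its two ring carbons, and O4 bears C8 alone.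

The two barriers told here count from the minimum at the reactant end of the path; in this class one molecule passes through the saddle point; all at B3LYP-D3(BJ)/def2-SVP, geometries and harmonic frequencies too, as an ideal gas at 298.15 K and 1 atm. The Gibbs free energy of activation is the electronic barrier plus the changes in zero-point energy and thermal enthalpy, plus the entropy term, which is minus the temperature times the change in entropy. For this step the calculation gives 87.3 kcal/mol in electronic energy and 81.5 kcal/mol in free energy: its correction is -5.8 kcal/mol. -5.9 kcal/mol is the median correction over 102 of the class's steps, and -6.9 kcal/mol to -5.4 kcal/mol holds four in five of them; the step told here lies inside that range. Taking 5.9 kcal/mol off the electronic barrier of each of these steps gave the one in free energy to within 1.0 kcal/mol in at least four cases in five: the margin to keep. 87.3 kcal/mol less 5.9 kcal/mol leaves 81.4 kcal/mol; computed: 81.5 kcal/mol; the gap, 0.1 kcal/mol, lies inside the margin.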